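In `FC(F)[CH2:3][OH:7].C/[N:9]=[CH:8]/c1cc(F)cc(F)c1>>FC(F)[CH:3]=[O:7].C[NH:9][CH2:8]c1cc(F)cc(F)c1`, two bonds have to form, H3-C8 and H7-N9, and two have to break, H3-C3 and O7-H7. The step drawn here, read from left to right, is an uncatalysed transfer of two hydrogens from an alcohol to an imine. Hydrogen H3 is bonded to C3 of the alcohol, the carbon that also carries O7 and the difluoromethyl group, and it ends on C8, the imine carbon that bears the ring with its two fluorines. Hydrogen H7 is bonded to O7 and ends on N9, the nitrogen that carries the methyl group. Beyond these, C3-O7 rises to a double bond and C8-N9 drops to a single bond. The alcohol thus leaves as an aldehyde, and the imine leaves as a secondary amine.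

The drawn equation leaves open what only a calculation can supply. How high does the saddle point of this transfer stand above the two separated molecules? How far does that figure differ from one level of theory to another? And what energy separates the two sides of the equation at each of those levels?

The geometries come from one level, B3LYP-D3(BJ)/def2-SVP: the saddle point and the minima on both sides were optimised there. The levels B3LYP/def2-SVP, M06-2X/6-311+G(d,p) and ωB97M-V/def2-TZVP enter as single points on those same geometries. This comparison concerns energies alone; it says nothing about where the saddle point lies at those other levels, and it names no level as the right one. What follows is electronic energy at B3LYP-D3(BJ)/def2-SVP in the gas phase, with each barrier counted from the separated molecules, wherever nothing else is named.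

The shifts come ahead of the barriers themselves. One level carries the same basis set as the geometry's own, and it comes up now. From B3LYP-D3(BJ)/def2-SVP to B3LYP/def2-SVP//B3LYP-D3(BJ)/def2-SVP the barrier, counted from the separated molecules, rises by 7.2 kcal/mol; both barriers are in electronic energy in the gas phase. The two remaining levels differ in name from the geometry's own in both functional and basis set, and they are taken in turn. From B3LYP-D3(BJ)/def2-SVP to M06-2X/6-311+G(d,p)//B3LYP-D3(BJ)/def2-SVP the barrier, counted from the separated molecules, rises by 11.5 kcal/mol; both barriers are in electronic energy in the gas phase. From B3LYP-D3(BJ)/def2-SVP to ωB97M-V/def2-TZVP//B3LYP-D3(BJ)/def2-SVP the barrier, counted from the separated molecules, rises by 11.2 kcal/mol; both barriers are in electronic energy in the gas phase.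

Now the barriers, in the same order of levels. The reference figure is a barrier of 19.0 kcal/mol at B3LYP-D3(BJ)/def2-SVP in the gas phase, in electronic energy, above the separated molecules. On the shared basis set, the next figure is a barrier of 26.2 kcal/mol at B3LYP/def2-SVP//B3LYP-D3(BJ)/def2-SVP in the gas phase, in electronic energy, above the separated molecules. The third figure is a barrier of 30.5 kcal/mol at M06-2X/6-311+G(d,p)//B3LYP-D3(BJ)/def2-SVP in the gas phase, in electronic energy, above the separated molecules, and the fourth is a barrier of 30.2 kcal/mol at ωB97M-V/def2-TZVP//B3LYP-D3(BJ)/def2-SVP in the gas phase, in electronic energy, above the separated molecules.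

What of the aldehyde and the amine set against the alcohol and the imine? The geometry's own level assigns the step a 6.0 kcal/mol reaction energy at B3LYP-D3(BJ)/def2-SVP in the gas phase, in electronic energy, between the separate, relaxed molecules of the two sides. On the shared basis set, the companion figure is a 7.2 kcal/mol reaction energy at B3LYP/def2-SVP//B3LYP-D3(BJ)/def2-SVP in the gas phase, in electronic energy, between the separate, relaxed molecules of the two sides. The remaining two levels give a 7.4 kcal/mol reaction energy at M06-2X/6-311+G(d,p)//B3LYP-D3(BJ)/def2-SVP in the gas phase, in electronic energy, between the separate, relaxed molecules of the two sides and a 5.7 kcal/mol reaction energy at ωB97M-V/def2-TZVP//B3LYP-D3(BJ)/def2-SVP in the gas phase, in electronic energy, between the separate, relaxed molecules of the two sides.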